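`C[C:1]1=[CH:4][C@H:8](Oc2ccccc2)[O:2]1`

How far does the O2-C8 bond have to stretch before the ring of `CC1=C[C@H](Oc2ccccc2)O1` gives way to the open chain of `CC(=O)/C=C/Oc1ccccc1`?

The step as drawn, with labels on the reacting atoms, is `C[C:1]1=[CH:4][C@H:8](Oc2ccccc2)[O:2]1>>C[C:1](/[CH:4]=[CH:8]/Oc1ccccc1)=[O:2]`.

As drawn, from left to right, this step is a four-electron ring opening of a 2H-oxete.

What does the drawing demand? The reactant holds a four-membered ring. Its members are C1, C4, C8 and O2, with O2 joining C1 to C8. One bond breaks, O2-C8. Three others change without breaking: O2-C1 rises to a double bond, C4-C8 rises to a double bond, and C1-C4 drops to a single bond.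

Which groups sit on these atoms? The methyl group stands on C1, and it stays there as C1 becomes a carbonyl carbon. C8 carries a hydrogen and the phenoxy group, and it keeps both as it joins C4 in the new carbon-carbon double bond of the chain.

How long is the breaking bond at the saddle point? The calculation has O2-C8 at 1.49 Å at the reactant end of the path and O2-C8 at 1.98 Å at the transition state.

How far has that bond come in electronic terms? Here, by bond order is meant the Wiberg bond order in the IAO basis, by charge the IAO charge, at B3LYP-D3(BJ)/def2-SVP. O2-C8 has made 53% of its change in bond order at the transition state, with an O2-C8 bond order of 0.44.

And the three bonds that only change order? At the same point of the path the optimised structure has an O2-C1 bond order of 1.32, a C4-C8 bond order of 1.17 and a C1-C4 bond order of 1.49.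

Where between the two ends does this structure lie, and do the bonds move in one sweep? The saddle point is central, and along the path the bonds change in one stage.

Does charge shift between the two ends of the breaking bond? The oxygen end goes from -0.41 e on O2 at the reactant end of the path to -0.50 e on O2 at the transition state. The carbon end goes from 0.29 e on C8 at the reactant end of the path to 0.26 e on C8 at the transition state.

How high is the climb to this structure, and where does the step end? For the energies, unless something else is named, an energy here is a free energy (low modes after Grimme, 1 M) at ωB97M-V/def2-TZVP on geometries from B3LYP-D3(BJ)/def2-SVP in the gas phase, and a barrier is counted from the minimum at the reactant end of the path. The ring opening has a barrier of 14.7 kcal/mol in free energy (low modes after Grimme, 1 M) above the minimum at the reactant end of the path at ωB97M-V/def2-TZVP//B3LYP-D3(BJ)/def2-SVP in the gas phase. The open chain of `CC(=O)/C=C/Oc1ccccc1` closes the step with a reaction energy in free energy (low modes after Grimme, 1 M) between the minima at the two ends of the path at ωB97M-V/def2-TZVP//B3LYP-D3(BJ)/def2-SVP in the gas phase that comes to -24.3 kcal/mol.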